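Two bonds have to be made in `C[C:7]#[N+:1][CH2-:8].C[C@H](Br)[CH:9]=[O:3]>>C[C@H](Br)[C@H:9]1[C:7](C)=[N:1][CH2:8][O:3]1`: C7-C9 and C8-O3. As drawn, from left to right, this step is a 1,3-dipolar cycloaddition of a nitrile ylide to a carbonyl group. The nitrile ylide carries a formal positive charge on N1 and a formal negative charge on C8, its methylene end, and a methyl group stands on C7. The partner is an aldehyde whose carbonyl carbon C9 carries a hydrogen; the neighbouring carbon is a stereocentre bearing bromine. On the product side stands one neutral molecule with a five-membered ring holding one oxygen and one nitrogen atom. No bond is gone outright: C9-O3 drops to a single bond, and the carbon-nitrogen triple bond of the ylide appears as a double bond in the ring. C9 is a new stereocentre in the product, drawn with a defined configuration, and the formal charges on N1 and C8 are gone. For both reaction energies the reactant side's energy is taken off the product side's: a difference between the separate, relaxed molecules of the two sides; the level is B3LYP-D3(BJ)/def2-SVP in the gas phase, for geometries and harmonic frequencies too; in this class two molecules become one. A correction of +5.9 kcal/mol leads from this step's reaction energy of -58.0 kcal/mol in electronic energy to -52.1 kcal/mol with zero-point energy. Zero-point energy is what vibrations hold even at absolute zero; where two molecules join, part of their translation and rotation turns into new vibrations, which add to the product side's zero-point energy. Over all 22,029 computed steps in which two molecules become one, whatever their class, none larger than 28 non-hydrogen atoms, the middle one of the corrections is +4.5 kcal/mol; four in five stay between +3.4 kcal/mol and +5.6 kcal/mol; without a class to go by, the estimate is the electronic reaction energy plus 4.5 kcal/mol, give or take 1.1 kcal/mol. That margin comes from the classes counted, most of them cycloadditions, and holds less often outside them. Narrowed to this class (51 counted steps) the median correction is +6.0 kcal/mol and four in five fall between +5.6 kcal/mol and +6.6 kcal/mol; this step's own correction lies inside that range. The class's rule gives a further step's reaction energy with zero-point energy as its electronic reaction energy plus 6.0 kcal/mol, give or take 0.6 kcal/mol, that range's farthest reach from its median; the margins told here describe the correction's spread, not the reaction energy's accuracy. For this step the count of molecules alone leads to -53.5 kcal/mol, the calculation to -52.1 kcal/mol: a gap of 1.4 kcal/mol, outside the count's margin of 1.1 kcal/mol. By the class's median, -58.0 kcal/mol plus 6.0 kcal/mol, the estimate for this step is -52.0 kcal/mol: a gap of 0.1 kcal/mol to the computed -52.1 kcal/mol, inside the class's margin of 0.6 kcal/mol; on this step the class's rule is the closer of the two.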